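I start with the bonds in `FC(F)(F)[C:2]#[N+:7][O-:9].FC(F)[C:1](C1CC1)=[O:6]>>FC(F)[C@:1]1(C2CC2)[O:9][N:7]=[C:2](C(F)(F)F)[O:6]1`. Two bonds form: C2-O6 and O9-C1. O6-C1 drops to a single bond. C2-N7 is drawn triple on the left and double on the right. I read the substituents next. C2 carries the trifluoromethyl group. C1 carries a difluoromethyl group and a cyclopropyl ring. N7 bears a formal plus charge and O9 a formal minus charge, and the product is drawn with no formal charges. The new ring has five atoms: C1, O9, N7, C2 and O6.

As drawn, from left to right, this step is a 1,3-dipolar cycloaddition of a nitrile oxide to a carbonyl group.

How high is the saddle point on the way to that ring? And which number do I mean by "the barrier"? Does it stay put when I change the kind of energy, the level or the medium? I fix my reference now: unless the sentence names something else, read every energy as electronic energy at ωB97M-V/def2-TZVP on geometries from B3LYP-D3(BJ)/def2-SVP in the gas phase and every barrier as measured from the separated molecules. The calculation gives a 14.0 kcal/mol barrier at ωB97M-V/def2-TZVP//B3LYP-D3(BJ)/def2-SVP in the gas phase, in electronic energy, above the separated molecules.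

I go through the kinds of energy one at a time. Zero-point energy is the vibrational energy that a molecule keeps even in its ground state. With that term included, I have a 14.4 kcal/mol barrier at ωB97M-V/def2-TZVP//B3LYP-D3(BJ)/def2-SVP in the gas phase, in electronic energy with zero-point energy, above the separated molecules. Enthalpy is next, with a 14.0 kcal/mol barrier at ωB97M-V/def2-TZVP//B3LYP-D3(BJ)/def2-SVP in the gas phase, in enthalpy, above the separated molecules. Free energy comes after that, and I write down a 28.5 kcal/mol barrier at ωB97M-V/def2-TZVP//B3LYP-D3(BJ)/def2-SVP in the gas phase, in free energy (harmonic, 1 atm), above the separated molecules. I change the treatment of the low modes and get a 28.7 kcal/mol barrier at ωB97M-V/def2-TZVP//B3LYP-D3(BJ)/def2-SVP in the gas phase, in free energy (low modes after Grimme, 1 atm), above the separated molecules. Now the standard state, with the harmonic modes again: I get a 26.6 kcal/mol barrier at ωB97M-V/def2-TZVP//B3LYP-D3(BJ)/def2-SVP in the gas phase, in free energy (harmonic, 1 M), above the separated molecules. The low-mode treatment then gives a 26.8 kcal/mol barrier at ωB97M-V/def2-TZVP//B3LYP-D3(BJ)/def2-SVP in the gas phase, in free energy (low modes after Grimme, 1 M), above the separated molecules.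

I return to electronic energy and vary the level. Keeping the structures of the saddle point and of the minima on both sides as B3LYP-D3(BJ)/def2-SVP gave them, the barrier in electronic energy above the separated molecules in the gas phase is 10.8 kcal/mol at B3LYP-D3(BJ)/def2-SVP, 14.8 kcal/mol at B3LYP-D3(BJ)/def2-TZVP, 15.5 kcal/mol at M06-2X/6-311+G(d,p), 11.6 kcal/mol at PBE0-D3(BJ)/def2-SVP and 14.0 kcal/mol at ωB97M-V/def2-TZVP. I set each one against the level of the geometry. From B3LYP-D3(BJ)/def2-SVP to B3LYP-D3(BJ)/def2-TZVP//B3LYP-D3(BJ)/def2-SVP the barrier, counted from the separated molecules, rises by 4.0 kcal/mol; both barriers are in electronic energy in the gas phase. Next, from B3LYP-D3(BJ)/def2-SVP to M06-2X/6-311+G(d,p)//B3LYP-D3(BJ)/def2-SVP the barrier, counted from the separated molecules, rises by 4.7 kcal/mol; both barriers are in electronic energy in the gas phase. Then from B3LYP-D3(BJ)/def2-SVP to PBE0-D3(BJ)/def2-SVP//B3LYP-D3(BJ)/def2-SVP the barrier, counted from the separated molecules, moves by 0.8 kcal/mol: the two values count as about the same; both barriers are in electronic energy in the gas phase.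

Solvent comes last, and I take the four continuum models in turn. At B3LYP-D3(BJ)/def2-SVP, in electronic energy, a conductor-like polarizable continuum model of acetonitrile in place of the gas phase raises the barrier, counted from the separated molecules, by 1.9 kcal/mol. Next, at B3LYP-D3(BJ)/def2-SVP, in electronic energy, the SMD (solvation model based on density) continuum model of acetonitrile in place of the gas phase raises the barrier, counted from the separated molecules, by 2.0 kcal/mol. Then at B3LYP-D3(BJ)/def2-SVP, in electronic energy, a conductor-like polarizable continuum model of toluene in place of the gas phase raises the barrier, counted from the separated molecules, by 1.1 kcal/mol. Finally, at B3LYP-D3(BJ)/def2-SVP, in electronic energy, the SMD (solvation model based on density) continuum model of toluene in place of the gas phase raises the barrier, counted from the separated molecules, by 2.0 kcal/mol.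

That leaves the question of where the step leads. The step has a reaction energy of -24.9 kcal/mol at B3LYP-D3(BJ)/def2-SVP in the gas phase, in electronic energy, between the minima at the two ends of the path. It also has a reaction energy of -35.0 kcal/mol at ωB97M-V/def2-TZVP//B3LYP-D3(BJ)/def2-SVP in the gas phase, in electronic energy, between the minima at the two ends of the path.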